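Two bonds have to be made in `CC(C)/[CH:4]=[S+:9]/[O-:2].C/[CH:5]=[CH:8]/CC#N>>CC(C)[C@H:4]1[S:9][O:2][C@H:5](C)[C@H:8]1CC#N`: C4-C8 and O2-C5. As drawn, C4-S9 and C8-C5 each drop to a single bond. The isopropyl group stays on C4, the methyl group on C5 and the cyanomethyl group on C8. Read around the product, C4, S9, O2, C5 and C8 make a ring of five atoms. The transition state on this path is exo, with methyl as the reference group.

As drawn, from left to right, this step is a 1,3-dipolar cycloaddition of a sulfine (a thiocarbonyl oxide) to an alkene. This sulfine has two forms, and this step starts from the one with the larger group on carbon across from the oxygen; its barrier and reaction energy count from that form alone.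

For anyone planning this reaction, three things are open. How high is the barrier? From which starting point is it counted? And how much does the figure move when the method or the surroundings change?

A ground rule for the numbers: unless something else is named, an energy here is an electronic energy at ωB97M-V/def2-TZVP on geometries from B3LYP-D3(BJ)/def2-SVP in the gas phase and a barrier is counted from the separated molecules. For the climb to the saddle point, the calculation gives a barrier of 19.6 kcal/mol in electronic energy above the separated molecules at ωB97M-V/def2-TZVP//B3LYP-D3(BJ)/def2-SVP in the gas phase.

That is one starting point. The reactant end of the path offers another, a minimum in its own right. What does the same saddle point cost from there? The same saddle point then carries a barrier of 22.7 kcal/mol in electronic energy above the complex of the two partners at ωB97M-V/def2-TZVP//B3LYP-D3(BJ)/def2-SVP in the gas phase.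

The two zeros can also be compared at the level that produced the geometries. Counted from the complex of the two partners the barrier in electronic energy at B3LYP-D3(BJ)/def2-SVP in the gas phase is 6.2 kcal/mol higher than counted from the separated molecules. The depth of the complex is no sharp number here: in a double-zeta basis close partners borrow each other's basis functions, and that lowers both the complex and the transition state by a few kcal/mol against the separated molecules.

Now leave the structures alone and change only the method. What does the saddle point cost then? With the saddle point and the minima on both sides kept as optimised at B3LYP-D3(BJ)/def2-SVP, the barrier in electronic energy above the separated molecules in the gas phase comes to 8.4 kcal/mol at B3LYP-D3(BJ)/def2-SVP, 9.1 kcal/mol at B3LYP-D3(BJ)/6-31G(d), 13.2 kcal/mol at M06-2X/6-311+G(d,p), 19.6 kcal/mol at M06-2X/def2-TZVP and 19.6 kcal/mol at ωB97M-V/def2-TZVP.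

Each of those can be set against the level that made the geometries, one at a time. In electronic energy in the gas phase, the change from B3LYP-D3(BJ)/def2-SVP to B3LYP-D3(BJ)/6-31G(d)//B3LYP-D3(BJ)/def2-SVP moves the barrier, counted from the separated molecules, by 0.7 kcal/mol: the two values count as about the same. Moving on, in electronic energy in the gas phase, the change from B3LYP-D3(BJ)/def2-SVP to M06-2X/6-311+G(d,p)//B3LYP-D3(BJ)/def2-SVP raises the barrier, counted from the separated molecules, by 4.8 kcal/mol. And for the last one, in electronic energy in the gas phase, the change from B3LYP-D3(BJ)/def2-SVP to M06-2X/def2-TZVP//B3LYP-D3(BJ)/def2-SVP raises the barrier, counted from the separated molecules, by 11.2 kcal/mol.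

What does a continuum do to the barrier? Two continuum models were tried for each of two solvents. At B3LYP-D3(BJ)/def2-SVP, in electronic energy, a conductor-like polarizable continuum model of acetonitrile in place of the gas phase raises the barrier, counted from the separated molecules, by 1.4 kcal/mol. At B3LYP-D3(BJ)/def2-SVP, in electronic energy, the SMD (solvation model based on density) continuum model of acetonitrile in place of the gas phase raises the barrier, counted from the separated molecules, by 1.5 kcal/mol. The second solvent gets the same two treatments. At B3LYP-D3(BJ)/def2-SVP, in electronic energy, a conductor-like polarizable continuum model of toluene in place of the gas phase moves the barrier, counted from the separated molecules, by 0.8 kcal/mol: the two values count as about the same. At B3LYP-D3(BJ)/def2-SVP, in electronic energy, the SMD (solvation model based on density) continuum model of toluene in place of the gas phase raises the barrier, counted from the separated molecules, by 1.7 kcal/mol.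

Where does the step lead, once the ring is shut? The path delivers `CC(C)[C@H]1SO[C@H](C)[C@H]1CC#N`. The step has a -30.0 kcal/mol reaction energy in electronic energy between the minima at the two ends of the path at ωB97M-V/def2-TZVP//B3LYP-D3(BJ)/def2-SVP in the gas phase. The geometry level gives a -35.1 kcal/mol reaction energy in electronic energy between the minima at the two ends of the path at B3LYP-D3(BJ)/def2-SVP in the gas phase.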